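Here is the step, and I read it from the structures: `c1csc([C:1]#[N+:5][O-:4])c1.CO/[CH:3]=[CH:9]/C>>CO[C@H:3]1[O:4][N:5]=[C:1](c2cccs2)[C@@H:9]1C`. What sits on the reacting atoms? C1 carries a thiophene ring, joined through the ring carbon next to sulfur. C1 is bonded to N5, and N5 to O4. N5 has the positive formal charge and O4 the negative one. On the other molecule, C3 carries the methoxy group and C9 the methyl group. C3 and C9 share the double bond.

The step drawn here, read from left to right, is a 1,3-dipolar cycloaddition of a nitrile oxide to an alkene.

I pair the ends now. C1-C9 forms. O4-C3 forms. So O4 lands on the carbon with the methoxy group, and C1 on the carbon with the methyl group. C9-C3 drops to a single bond. C1-N5 is drawn triple on the left and double on the right. At the saddle point the reacting atoms form a ring of five atoms.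

I fix the structures next. The saddle point and the minima on both sides were optimised at B3LYP-D3(BJ)/def2-SVP. The other two levels, PBE0-D3(BJ)/def2-TZVP and ωB97X-D/6-311+G(d,p), are single points on those geometries. How high is the barrier at each level? How far apart do the numbers lie?

For the energies, unless something else is named, barriers are counted from the separated molecules and given in electronic energy, in the gas phase, at B3LYP-D3(BJ)/def2-SVP.

I take the shifts first, and the first single point comes up now. With B3LYP-D3(BJ)/def2-SVP as the reference, PBE0-D3(BJ)/def2-TZVP//B3LYP-D3(BJ)/def2-SVP gives a barrier, counted from the separated molecules, that is 2.7 kcal/mol higher, in electronic energy in the gas phase. I note that and go on to the second single point. With B3LYP-D3(BJ)/def2-SVP as the reference, ωB97X-D/6-311+G(d,p)//B3LYP-D3(BJ)/def2-SVP gives a barrier, counted from the separated molecules, that is 4.5 kcal/mol higher, in electronic energy in the gas phase.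

Now I write down the barriers, in the same order. I begin with the reference, where the step costs a 7.8 kcal/mol barrier at B3LYP-D3(BJ)/def2-SVP in the gas phase, in electronic energy, above the separated molecules. The first single point brings a 10.5 kcal/mol barrier at PBE0-D3(BJ)/def2-TZVP//B3LYP-D3(BJ)/def2-SVP in the gas phase, in electronic energy, above the separated molecules. The second brings a 12.3 kcal/mol barrier at ωB97X-D/6-311+G(d,p)//B3LYP-D3(BJ)/def2-SVP in the gas phase, in electronic energy, above the separated molecules.

One question is left: what separates the two ends of the path? I keep the same order. The reference has a reaction energy of -47.3 kcal/mol at B3LYP-D3(BJ)/def2-SVP in the gas phase, in electronic energy, between the separate, relaxed molecules of the two sides. The first single point has a reaction energy of -51.2 kcal/mol at PBE0-D3(BJ)/def2-TZVP//B3LYP-D3(BJ)/def2-SVP in the gas phase, in electronic energy, between the separate, relaxed molecules of the two sides. The second has a reaction energy of -52.3 kcal/mol at ωB97X-D/6-311+G(d,p)//B3LYP-D3(BJ)/def2-SVP in the gas phase, in electronic energy, between the separate, relaxed molecules of the two sides.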